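What happens in this small ring when a hydrogen changes atoms, and what margin should I keep on a barrier like this one?

Start with the groups: next to both reacting atoms stands one ring carbon that bears a methyl group and a hydroxymethyl group, and it is the only substituted carbon in the drawing: `C[C@]1(CO)[NH:7][CH2:3]1>>C[C@]1(CO)[NH2+:7][CH-:3]1`. This step is classed by the bonds that change in it: a hydrogen-nitrogen bond forms and a carbon-hydrogen bond breaks; the other members are steps that start from one molecule, taken from two public data sets and computed anew, that share this pattern. The class takes in which changing bonds share an atom and leaves out all else in a structure; in size the members go up to 9 non-hydrogen atoms.

The reactant is a neutral, saturated three-membered ring of two carbons and one nitrogen. The reacting atoms are the other two ring members, and they are bonded to each other. C3 is a methylene carbon, with H3 as one of its two hydrogens; N7 is a ring nitrogen with one hydrogen of its own and a lone pair. In this step the C3-H3 bond breaks and the N7-H3 bond forms, with H3 passing between these two neighbours. The product, `C[C@@]1(CO)[CH-:3][NH2+:7]1`, is new in two places: N7 now bears two hydrogens and a formal positive charge, and C3 bears one hydrogen and a formal negative charge. The two formal charges stand on adjacent ring atoms, and the molecule as a whole carries none.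

B3LYP-D3(BJ)/def2-SVP, gas phase, for energies, geometries and harmonic frequencies alike; in this class one molecule passes through the saddle point, and both barriers count from the minimum at the reactant end of the path. No vibration is ever at rest; what all of them keep at absolute zero is the zero-point energy, and its change enters the barrier. The electronic barrier of this step, 72.5 kcal/mol, becomes 68.6 kcal/mol with zero-point energy: the correction amounts to -3.9 kcal/mol. Among 197 steps of this class the correction runs from -4.3 kcal/mol to -3.2 kcal/mol in four cases of five, with -3.7 kcal/mol as its median; the step told here lies inside that range. To estimate a further step of this class, take 3.7 kcal/mol off its electronic barrier and expect to be within 0.6 kcal/mol, as for at least four in five counted steps. 72.5 kcal/mol less 3.7 kcal/mol leaves 68.8 kcal/mol; computed: 68.6 kcal/mol; the gap, 0.2 kcal/mol, lies inside the margin.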